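`FC(F)[C:3]([CH:6]=[C:5]=[O:8])=[O:9].CS(=O)(=O)/[N:1]=[CH:10]/C>>CS(=O)(=O)[N:1]1[C:5](=[O:8])[CH:6]=[C:3](C(F)F)[O:9][C@H:10]1C`

`c1cc([C:3]([CH:6]=[C:5]=[O:8])=[O:9])co1.CS(=O)(=O)/[N:1]=[CH:10]/C>>CS(=O)(=O)[N:1]1[C:5](=[O:8])[CH:6]=[C:3](c2ccoc2)[O:9][C@H:10]1C`

One class holds both reactions shown: taken from left to right as drawn, either one is a [4+2] cycloaddition of an alpha-oxoketene with an imine to a 2,3-dihydro-1,3-oxazin-4-one.

The difluoromethyl member and the 3-furyl member have one left-hand molecule in common: an imine whose N1 carries a methylsulfonyl group and whose C10 carries a methyl group, with a double bond between N1 and C10. Beside it, in each member, stands an alpha-oxoketene: the ketene chain of O8, C5 and C6 is joined through C6 to the carbonyl carbon C3, which holds O9 by a double bond. The right-hand side of each member is a single molecule with a six-membered ring. That ring runs from N1 through C5, C6, C3, O9 and C10 back to N1. Two bonds form, in both members alike: O9-C10, from the carbonyl oxygen to the imine carbon, and C5-N1, from the ketene carbon to the imine nitrogen. C10-N1 drops to a single bond, O9-C3 drops to a single bond, and C6-C5 drops to a single bond. C3-C6, single on the left-hand side, rises to a double bond. The one group that is changed stands on C3: a difluoromethyl group in the difluoromethyl member, a 3-furyl group in the 3-furyl member. On the left-hand side it sits on the carbonyl carbon, itself an atom whose bonds change. On the right-hand side it sits on that atom again, now a ring atom between O9 and C6.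

The reaction energies compared are electronic ones, for the gas phase; both reaction energies are defined alike: the difference between the separate, relaxed molecules of the two sides, with the left-hand side subtracted; reactants and products keep the structures optimised at B3LYP-D3(BJ)/def2-SVP, at whichever level their energy is computed; lower means further towards the negative; at 1.0 kcal/mol or less apart, two reaction energies are too close to call.

At M06-2X/def2-TZVP the difluoromethyl member shows a reaction energy of -34.2 kcal/mol, the 3-furyl member one of -35.4 kcal/mol; the 3-furyl member's reaction energy is the lower of the two, by 1.2 kcal/mol.

At ωB97M-V/def2-TZVP, -33.1 kcal/mol is computed as the reaction energy of the difluoromethyl member, -33.9 kcal/mol as that of the 3-furyl member; the two differ by 0.8 kcal/mol: too close to call.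

The difference, the 3-furyl member's reaction energy less the difluoromethyl member's, is itself a reaction energy: that of a formal exchange, the 3-furyl member's reaction run forwards and the difluoromethyl member's run backwards.

The difluoromethyl member's reaction energy shifts by +1.1 kcal/mol between M06-2X/def2-TZVP and ωB97M-V/def2-TZVP; the 3-furyl member's shifts by +1.5 kcal/mol; with its sign, the difference is -1.2 kcal/mol before and -0.8 kcal/mol after the change, 0.4 kcal/mol apart.

For 40 pairs from 35 reactions of the class, 0.4 kcal/mol is the median size of a difference's change, 0.9 kcal/mol that of a reaction energy's shift; in eight pairs out of ten the change is 0.6 kcal/mol or less; a lower member can be named at M06-2X/def2-TZVP in 30 pairs: at ωB97M-V/def2-TZVP the same member is lower in 28, the other in none, and the call is too close in 2; this pair was itself counted.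

For one more pair from the class, the difference at M06-2X/def2-TZVP is kept as the estimate at ωB97M-V/def2-TZVP, with 0.6 kcal/mol either way covering eight cases out of ten; the ranking is kept in 28 of 30 ranked pairs; for a single reaction energy the median shift is 0.9 kcal/mol, two times the difference's 0.4 kcal/mol or more; the 0.6 kcal/mol reflects how the differences scatter, not how accurate either level is.

Carried over unchanged, this pair's difference would be off by 0.4 kcal/mol, within the 0.6 kcal/mol allowed; at M06-2X/def2-TZVP the lower reaction energy belongs to the 3-furyl member; at ωB97M-V/def2-TZVP the call is too close.

How often such an estimate holds was counted on some computed cases of the class; for further cases it may hold less often.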